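`C/[C:6](O)=[C:4](\N)[C:8](=[O:5])[NH2:2]`

Two bonds carry this step: C6-N2 forms and C8-N2 breaks. In `C/[C:6](O)=[C:4](\N)[C:8](=[O:5])[NH2:2]` the amino group N2 belongs to the amide carbon C8, which bears O5 and is joined to C4; C4 in turn is double-bonded to C6, the carbon that holds the methyl and the hydroxyl group. In `C[C:6](O)([C:4](N)=[C:8]=[O:5])[NH2:2]` the same amino group stands on C6. The nitrogen therefore passes from one end of the chain C8, C4, C6 to the other end. As drawn, C4-C6 drops to a single bond and C8-C4 rises to a double bond, so that C8 is left with two double bonds, one to C4 and one to O5. At the saddle point four of the five labelled atoms form a ring, and one bond that changes only in its computed order, C8-O5, lies outside it.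

The saddle point and the minima on both sides were optimised at B3LYP-D3(BJ)/def2-SVP, and each other level is a single point on those structures. How high is the barrier to this shift of the amino group? What do the other levels give for it? On the convention, what follows is electronic energy at B3LYP-D3(BJ)/def2-SVP in the gas phase wherever nothing else is named, with each barrier counted from the minimum at the reactant end of the path. The amino shift faces a 53.7 kcal/mol barrier in electronic energy above the minimum at the reactant end of the path at B3LYP-D3(BJ)/def2-SVP in the gas phase. Leaving out the dispersion term yields a 53.9 kcal/mol barrier in electronic energy above the minimum at the reactant end of the path at B3LYP/def2-SVP//B3LYP-D3(BJ)/def2-SVP in the gas phase. Next comes a 54.5 kcal/mol barrier in electronic energy above the minimum at the reactant end of the path at M06-2X/def2-TZVP//B3LYP-D3(BJ)/def2-SVP in the gas phase. The remaining single points return a 52.2 kcal/mol barrier in electronic energy above the minimum at the reactant end of the path at ωB97M-V/def2-TZVP//B3LYP-D3(BJ)/def2-SVP in the gas phase.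

How does the product minimum stand against the reactant minimum? The optimised structures have a reaction energy in electronic energy between the minima at the two ends of the path at B3LYP-D3(BJ)/def2-SVP in the gas phase that comes to 33.4 kcal/mol. The calculation finds a reaction energy in electronic energy between the minima at the two ends of the path at B3LYP/def2-SVP//B3LYP-D3(BJ)/def2-SVP in the gas phase that comes to 33.5 kcal/mol. A further level has a reaction energy in electronic energy between the minima at the two ends of the path at M06-2X/def2-TZVP//B3LYP-D3(BJ)/def2-SVP in the gas phase that comes to 28.4 kcal/mol. The remaining level has a reaction energy in electronic energy between the minima at the two ends of the path at ωB97M-V/def2-TZVP//B3LYP-D3(BJ)/def2-SVP in the gas phase that comes to 28.0 kcal/mol.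

The shifts of the barrier come in the same order of levels. At B3LYP-D3(BJ)/def2-SVP, in electronic energy, the D3(BJ) dispersion term moves the barrier, counted from the minimum at the reactant end of the path, by 0.2 kcal/mol, which counts as about the same. Set against B3LYP-D3(BJ)/def2-SVP, M06-2X/def2-TZVP//B3LYP-D3(BJ)/def2-SVP moves the barrier, counted from the minimum at the reactant end of the path, by 0.8 kcal/mol, which counts as about the same, both in electronic energy in the gas phase. Set against B3LYP-D3(BJ)/def2-SVP, ωB97M-V/def2-TZVP//B3LYP-D3(BJ)/def2-SVP lowers the barrier, counted from the minimum at the reactant end of the path, by 1.5 kcal/mol, both in electronic energy in the gas phase.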